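The propyl member: `CCC[C:4](=[O:6])[CH2:2][SiH:7](C)C>>CCC[C:4]([O:6][SiH:7](C)C)=[CH2:2]`. The hydrogen member: `C[SiH:7](C)[CH2:2][CH:4]=[O:6]>>C[SiH:7](C)[O:6][CH:4]=[CH2:2]`. The two reactions shown share their class: either one, taken from left to right as drawn, is a 1,3-shift of a silyl group from carbon to oxygen.

One change separates the two structures: C4 carries a propyl group in the propyl member and a hydrogen atom in the hydrogen member. On the left of each reaction stands a carbonyl compound, a ketone in the propyl member and an aldehyde in the hydrogen member, with a dimethylsilyl group on C2, the methylene next to the carbonyl carbon C4. On the right stands a silyl enol ether: the silicon Si7 sits on O6 and C2 is a terminal methylene. The right-hand side has the new Si7-O6 bond; Si7-C2 is lost. C2-C4 rises to a double bond, and C4-O6 drops to a single bond. On both sides the propyl group or the hydrogen sits directly on C4, an atom whose bonds change, next to C2 and O6.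

Lower means more negative or less positive, and a lower member is named only where the two differ by more than 1.0 kcal/mol; the same structures, optimised at B3LYP-D3(BJ)/def2-SVP, are used for both kinds of energy, and the harmonic frequencies come from that level; either member's reaction energy is a difference between the reactant and the product, each at its lowest located minimum: right-hand side less left-hand side; the reaction energies compared come from the single level B3LYP-D3(BJ)/def2-SVP, for the gas phase; zero-point correction means adding, for each molecule, the energy that its harmonic vibrations keep at absolute zero. For the reaction energy in electronic energy the calculation returns -6.7 kcal/mol for the propyl member and -9.5 kcal/mol for the hydrogen member; the difference comes to 2.8 kcal/mol, and the lower value belongs to the hydrogen member. Taken in the zero-point-corrected energy, the reaction energy is -6.4 kcal/mol in the propyl member's case and -9.1 kcal/mol in the hydrogen member's: the hydrogen member is lower in reaction energy by 2.7 kcal/mol. The difference, the hydrogen member's reaction energy less the propyl member's, is itself a reaction energy: that of a formal exchange, the hydrogen member's reaction run forwards and the propyl member's run backwards. The propyl member's reaction energy shifts by +0.3 kcal/mol between electronic energy and the zero-point-corrected energy; the hydrogen member's shifts by +0.4 kcal/mol; the difference was -2.8 kcal/mol and becomes -2.7 kcal/mol: a change of 0.1 kcal/mol. From 185 reactions of this class 196 pairs were formed and counted: one reaction energy shifts by 0.2 kcal/mol and a pair's difference by 0.2 kcal/mol (median sizes); in eight pairs out of ten the difference changes by 0.4 kcal/mol at most; for the 145 pairs that can be ranked in electronic energy, the ranking in the zero-point-corrected energy is the same in 143, reversed in none and too close to call in 2; that count includes this pair. Given a further pair from this class, the difference in electronic energy serves as the estimate in the zero-point-corrected energy, to within 0.4 kcal/mol eight times out of ten; in 143 of the 145 ranked pairs the lower member stays the same; here the difference is no steadier than a single reaction energy, whose median shift is 0.2 kcal/mol against 0.2 kcal/mol; agreement between the two settings is counted; the accuracy of the harmonic treatment is a separate matter. The rule, applied to this pair, misses by 0.1 kcal/mol, within the 0.4 kcal/mol allowed; and the hydrogen member keeps the lower reaction energy from electronic energy to the zero-point-corrected energy.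

How often such an estimate holds was counted on some computed cases of the class; for further cases it may hold less often.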